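The forecaster had the drawings, the list of bonds that change, the level, the medium and what was asked, and not one number from the calculation. The step on the page is `[CH:9]#[N+:1][CH2-:8].CCOC(=O)[C:4]#[CH:5]>>CCOC(=O)[C:4]1=[CH:5][CH:9]=[N:1][CH2:8]1`. As drawn, from left to right, this step is a 1,3-dipolar cycloaddition of a nitrile ylide to an alkyne. Partner A is `[CH:9]#[N+:1][CH2-:8]`, which bears N1, C8 and C9, and partner B is `[CH:5]#[C:4]C(=O)OCC`, which bears C4 and C5.

Start with what the drawing shows. Partner A is a chain of three atoms. C9 is a carbon with one hydrogen at one end, N1 stands in the middle with a formal positive charge, and C8 is a methylene end with a formal negative charge. Partner B carries the ester group on C4, and C5 is the open end of the alkyne with its one hydrogen. Two bonds form, C9-C5 and C8-C4. C5-C4 is a triple bond in partner B and a double bond in the product, and N1-C9 likewise goes from a triple bond in partner A to a double bond. The product is a five-membered ring that holds one nitrogen.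

The forecaster reasoned that C8 should carry the bulk of the negative charge and the highest occupied orbital density, but was probably mistaken about that orbital, which in a simple nitrile ylide is usually largest on the nitrile carbon, here C9. From that premise it judged that C8 would naturally prefer C5, and that the pairing drawn here, with C8 going to C4, would be the less favourable channel. A nitrile ylide should be a very reactive partner, and the ester on C4 should lower the empty orbital of the alkyne, so the forecaster inferred a small electronic barrier. The forecaster argued that bringing two molecules together would add an entropic cost to the free energy, and that the supposedly less favourable pairing would add further to the barrier. For the geometry, the forecaster expected C8 to lead all the same, with C8-C4 the shorter forming bond and C9-C5 the longer one. The forecaster concluded that a reactive dipole and a strongly exergonic ring closure would give an early transition state.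

The next question is how high the climb is. Unless something else is named, barriers are counted from the separated molecules and given in free energy (harmonic, 1 M), in the gas phase, at ωB97M-V/def2-TZVP//B3LYP-D3(BJ)/def2-SVP. In the calculation, the barrier in free energy (harmonic, 1 M) above the separated molecules in the gas phase, always with the saddle point and the minima on both sides as optimised at B3LYP-D3(BJ)/def2-SVP, comes to 9.8 kcal/mol at B3LYP-D3(BJ)/def2-SVP, 14.1 kcal/mol at B3LYP/6-31G(d), 10.2 kcal/mol at M06-2X/6-31G(d), 12.9 kcal/mol at ωB97X-D/6-311+G(d,p) and 12.9 kcal/mol at ωB97M-V/def2-TZVP. The blind forecast of 19.0 kcal/mol for the barrier in free energy (harmonic, 1 M) above the separated molecules at ωB97M-V/def2-TZVP//B3LYP-D3(BJ)/def2-SVP in the gas phase turned out 6.1 kcal/mol too high. From start to finish of the step there is a reaction energy of -84.7 kcal/mol at ωB97M-V/def2-TZVP//B3LYP-D3(BJ)/def2-SVP in the gas phase, in free energy (harmonic, 1 M), between the separate, relaxed molecules of the two sides.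

To reach the saddle point the two partners must change shape. The electronic distortion energy of partner B at B3LYP-D3(BJ)/def2-SVP in the gas phase, 4.7 kcal/mol, is smaller than that of partner A, 7.2 kcal/mol. Set against that stands an electronic interaction energy of -12.2 kcal/mol between the two distorted partners at the transition state at B3LYP-D3(BJ)/def2-SVP in the gas phase. The orbitals of the two partners come next, and the calculation places the HOMO of partner A at -5.8 eV at B3LYP-D3(BJ)/def2-SVP and the LUMO of partner B at -1.4 eV at B3LYP-D3(BJ)/def2-SVP. The gap from the HOMO of partner B to the LUMO of partner A at B3LYP-D3(BJ)/def2-SVP, 7.3 eV, is larger than the gap from the HOMO of partner A to the LUMO of partner B at B3LYP-D3(BJ)/def2-SVP, 4.4 eV.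

Now the shape of the path itself. The path has a single stage. The optimised saddle point has C9-C5 at 2.32 Å at the transition state. The forecast of 2.55 Å for C9-C5 turned out 0.23 Å too long. For the other new bond, the same structure has C8-C4 at 2.66 Å. The forecast of 2.25 Å for C8-C4 turned out 0.41 Å too short. Turning to the finished ring, the path ends with C9-C5 at 1.47 Å at the product end of the path and C8-C4 at 1.50 Å.

How far have the bonds come at the saddle point? The bond orders are of Wiberg's kind, in the IAO basis and the charges are IAO charges, at B3LYP-D3(BJ)/def2-SVP. The two new bonds show a bond order of 0.26 for C9-C5 at the transition state and a bond order of 0.13 for C8-C4. Among the bonds already present in the partners, the same point has a bond order of 2.59 for C5-C4 and a bond order of 1.53 for N1-C8. C9-C5 has made 22% of its change in bond order, and C8-C4 has made 13% of its change in bond order. The two forming bonds have made 18% of their change in bond order on average, with a synchronicity of 0.74 at the transition state. The blind forecast that the transition state would be early holds: this is an early transition state.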